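Let us look at what sits around the reacting atoms in `COC(=O)C[C:3]#[N+:4][CH-:7][C:1](C(C)(C)C)=[O:9]>>COC(=O)C[c:3]1[n:4][cH:7][c:1](C(C)(C)C)[o:9]1`. C3 carries a methylene group that leads to the methyl ester, and C3 is triply bonded to N4, which bears the formal positive charge. N4 is joined to C7, which carries one hydrogen and the formal negative charge. C7 is joined to C1, and C1 carries the tert-butyl group and a double bond to O9. The new bond is C3-O9. The product carries a five-membered ring. As drawn, from left to right, this step is a ring closure of a C-acyl nitrile ylide to an oxazole.

How high is the barrier to this closure? And how does that number move from one kind of energy to the next, and from one level to another on the same structures?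

The setting, unless another is named: electronic energy, ωB97M-V/def2-TZVP//B3LYP-D3(BJ)/def2-SVP, the gas phase, with a barrier measured from the reactant at its lowest located minimum. For the saddle point of the closure, the calculation finds a barrier that comes to 0.4 kcal/mol above the reactant at its lowest located minimum, in electronic energy at ωB97M-V/def2-TZVP//B3LYP-D3(BJ)/def2-SVP in the gas phase.

Now we take in the zero-point energy, and the saddle point has a barrier that comes to 0.1 kcal/mol above the reactant at its lowest located minimum, in electronic energy with zero-point energy at ωB97M-V/def2-TZVP//B3LYP-D3(BJ)/def2-SVP in the gas phase. The enthalpy of activation is the enthalpy of the saddle point minus the enthalpy of the reactant, with zero-point and thermal terms included. On the board, that entry is a barrier that comes to -0.4 kcal/mol above the reactant at its lowest located minimum, in enthalpy at ωB97M-V/def2-TZVP//B3LYP-D3(BJ)/def2-SVP in the gas phase. Free energy comes next, with a barrier that comes to 1.4 kcal/mol above the reactant at its lowest located minimum, in free energy (harmonic, 1 atm) at ωB97M-V/def2-TZVP//B3LYP-D3(BJ)/def2-SVP in the gas phase. We turn to the low modes and write a barrier that comes to 0.9 kcal/mol above the reactant at its lowest located minimum, in free energy (low modes after Grimme, 1 atm) at ωB97M-V/def2-TZVP//B3LYP-D3(BJ)/def2-SVP in the gas phase. Then we turn to the standard state, which brings a barrier that comes to 1.4 kcal/mol above the reactant at its lowest located minimum, in free energy (harmonic, 1 M) at ωB97M-V/def2-TZVP//B3LYP-D3(BJ)/def2-SVP in the gas phase. The same change with the low modes treated brings a barrier that comes to 0.9 kcal/mol above the reactant at its lowest located minimum, in free energy (low modes after Grimme, 1 M) at ωB97M-V/def2-TZVP//B3LYP-D3(BJ)/def2-SVP in the gas phase.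

Now we hold the structures still and change the level of theory. Keeping the structures of the saddle point and of the minima on both sides as B3LYP-D3(BJ)/def2-SVP gave them, the barrier in electronic energy above the reactant at its lowest located minimum in the gas phase is 1.6 kcal/mol at B3LYP-D3(BJ)/def2-SVP, 1.0 kcal/mol at B3LYP-D3(BJ)/6-31G(d), 2.2 kcal/mol at M06-2X/def2-TZVP, 1.5 kcal/mol at PBE0-D3(BJ)/def2-TZVP and 0.4 kcal/mol at ωB97M-V/def2-TZVP. We take each against the level of the geometry. In electronic energy in the gas phase, the change from B3LYP-D3(BJ)/def2-SVP to B3LYP-D3(BJ)/6-31G(d)//B3LYP-D3(BJ)/def2-SVP moves the barrier, counted from the reactant at its lowest located minimum, by 0.6 kcal/mol: the two values count as about the same. Next, in electronic energy in the gas phase, the change from B3LYP-D3(BJ)/def2-SVP to M06-2X/def2-TZVP//B3LYP-D3(BJ)/def2-SVP moves the barrier, counted from the reactant at its lowest located minimum, by 0.6 kcal/mol: the two values count as about the same. And in electronic energy in the gas phase, the change from B3LYP-D3(BJ)/def2-SVP to PBE0-D3(BJ)/def2-TZVP//B3LYP-D3(BJ)/def2-SVP moves the barrier, counted from the reactant at its lowest located minimum, by 0.1 kcal/mol: the two values count as about the same.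

Where does the step lead? The closure ends with a reaction energy of -50.8 kcal/mol between the minima at the two ends of the path, in electronic energy at ωB97M-V/def2-TZVP//B3LYP-D3(BJ)/def2-SVP in the gas phase. The path also shows a reaction energy of -41.4 kcal/mol between the minima at the two ends of the path, in electronic energy at B3LYP-D3(BJ)/def2-SVP in the gas phase.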